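Look at what sits on the reacting atoms in this reaction: `CC(C)[C:2]#[N+:7][N-:8][CH:6]=[CH2:5]>>CC(C)[C:2]1=[N:7][N:8]=[CH:6][CH2:5]1`. The step drawn here, read from left to right, is a 1,5-electrocyclisation of an N-vinyl nitrile imine.

Take the open chain of the reactant atom by atom. What does C2 carry? An isopropyl group and no hydrogen, and its remaining bonds form a triple bond to N7. N7 bears a formal positive charge and stands between C2 and N8. N8 bears a formal negative charge and holds the vinyl group through C6. C6 has one hydrogen and a double bond to C5, and C5 is a methylene end with two hydrogens. So the chain has C2 at one end and C5 at the other, with N7, N8 and C6 in between, and the reactant has no ring.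

Which bond is new? C2-C5 forms, and this joins the two ends of the chain. What becomes of the bonds along the way? C2-N7 is drawn triple on the left and double on the right. C6-C5 drops to a single bond. N8-C6 rises to a double bond. And the isopropyl group? Its carbons take part in no bond that changes, and it stays on C2. No hydrogen moves either: C6 keeps its one and C5 keeps its two. What is new on the right is a five-membered ring, neutral as drawn, in which C5 is a ring methylene between C2 and C6.

Geometries from B3LYP-D3(BJ)/def2-SVP; on them electronic energies in the gas phase, barriers from the reactant at its lowest located minimum. At B3LYP/def2-SVP this step's barrier is 19.2 kcal/mol, at B3LYP-D3(BJ)/def2-SVP 17.5 kcal/mol: a move by -1.7 kcal/mol. Of its class 100 steps are computed alike: for them that move has a median of -1.5 kcal/mol, and eight of ten lie between -2.0 kcal/mol and -0.7 kcal/mol: this step lies inside that span. A next step of this class computed alike: its barrier at B3LYP/def2-SVP plus the class's median, give or take 0.8 kcal/mol, is what to expect at B3LYP-D3(BJ)/def2-SVP: it held in eight of ten or more of these steps. This step's own sum, 17.7 kcal/mol, misses its barrier at B3LYP-D3(BJ)/def2-SVP by 0.2 kcal/mol: within the allowance; without the median added the miss is 1.7 kcal/mol; this step is one of the 100 steps counted.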